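Start with what is drawn. The ylide is `[CH:5]#[N+:1][CH2-:9]`: C5 carries one hydrogen and sits on N1, which has the formal plus charge, and C9 is a methylene end on the same nitrogen with the formal minus charge. The alkene is `CC(C)(C)OC(=O)[C:7](C)=[CH2:2]`: C2 is a bare terminal methylene, and C7 next to it bears a methyl group and the tert-butyl ester group. So C7 is the substituted end of the double bond, and whichever ylide carbon bonds to it leaves C7 with four carbon neighbours.

Either end of the ylide can meet either end of the alkene, and that gives the fork. Path 1 is `[CH:5]#[N+:1][CH2-:9].CC(C)(C)OC(=O)[C:7](C)=[CH2:2]>>CC(C)(C)OC(=O)[C@@:7]1(C)[CH2:9][N:1]=[CH:5][CH2:2]1`: C5-C2 and C9-C7 form. Path 2 is `[CH:5]#[N+:1][CH2-:9].CC(C)(C)OC(=O)[C:7](C)=[CH2:2]>>CC(C)(C)OC(=O)[C@@:7]1(C)[CH:5]=[N:1][CH2:9][CH2:2]1`: C5-C7 and C9-C2 form. On both, C2-C7 drops to a single bond. Each product is a five-membered ring holding one carbon-nitrogen double bond and a quaternary carbon with the ester group. On path 1 the imine carbon C5 is bonded to the methylene C2, and on path 2 it is bonded to C7 itself.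

From these structures alone, the forecaster reasoned that the ylide would donate into the alkene. It reasoned that C9 would be the stronger donor end (probably a mistake, since in a simple nitrile ylide that end is usually the nitrile carbon, here C5) and that C2 would be the stronger acceptor end, so the leading bond should be C9-C2. On that premise, the forecaster expected that path 1 would be the mismatched sense, with C9 going onto C7. It thought that C7 would be a poorer acceptor encumbered by its methyl and ester groups. The forecaster expected that path 2 would have the lower barrier and that path 1 would lie above it by a definite gap.

Unless the sentence names something else, read every energy as electronic energy at ωB97M-V/def2-TZVP on geometries from B3LYP-D3(BJ)/def2-SVP in the gas phase and every barrier as measured from the separated molecules. The blind forecast that path 2 would have the lower barrier does not hold: the barrier in electronic energy above the separated molecules at ωB97M-V/def2-TZVP//B3LYP-D3(BJ)/def2-SVP in the gas phase on path 2, 3.8 kcal/mol, is higher than that on path 1, 2.7 kcal/mol. As for the size of the gap, the blind forecast of 3.0 kcal/mol for the gap by which path 2 would lie below the other, both barriers taken in electronic energy above the separated molecules at ωB97M-V/def2-TZVP//B3LYP-D3(BJ)/def2-SVP in the gas phase, came out 4.1 kcal/mol too large.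

Path 1 is favoured over path 2, of the paths computed. In the calculation, the barrier in electronic energy above the separated molecules at ωB97M-V/def2-TZVP//B3LYP-D3(BJ)/def2-SVP in the gas phase of path 2 lies 1.1 kcal/mol above that of path 1.

Next question: what do the two saddle points look like? In both transition states the ester carbonyl group is s-cis to the reacting C2-C7 double bond. Bond orders are Wiberg bond orders in the IAO basis and charges are IAO charges, at B3LYP-D3(BJ)/def2-SVP. For position along the path, the transition state is early in both paths. On progress and on the ylide carbons, the two paths are about the same in the mean share of their change in bond order that the two forming bonds have made, the charge on C5 and the charge on C9, all at the transition state.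

That leaves the alkene carbons and the balance between the forming bonds. Path 1 shows C2 with a charge of -0.25 e at the transition state of path 1 and C7 with a charge of -0.08 e. Path 2 shows C2 with a charge of -0.29 e at the transition state of path 2 and C7 with a charge of -0.04 e. Then synchronicity: the synchronicity at the transition state of path 1, 0.73, is smaller than that at the transition state of path 2, 0.80.

Turning to the products, the reaction energy in electronic energy between the separate, relaxed molecules of the two sides at ωB97M-V/def2-TZVP//B3LYP-D3(BJ)/def2-SVP in the gas phase on path 1, -75.6 kcal/mol, and that on path 2, -74.8 kcal/mol, are about the same. One last pair of barriers: the barrier in electronic energy above the separated molecules at B3LYP-D3(BJ)/def2-SVP in the gas phase on path 1, -0.5 kcal/mol, is lower than that on path 2, 0.9 kcal/mol.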